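One bond has to be made and three broken in `CCC(=O)C[CH2:1][c:5]1[n:6][o:8][c:9](=O)[o:2]1>>CCC(=O)C[CH2:1][N:6]=[C:5]=[O:2].O=[C:9]=[O:8]`: C1-N6 forms, while C1-C5, N6-O8 and C9-O2 break. The step drawn here, read from left to right, is a loss of carbon dioxide from a dioxazolone to an isocyanate (the Lossen type).

The reactant `CCC(=O)C[CH2:1][c:5]1[n:6][o:8][c:9](=O)[o:2]1` has a five-membered ring of two carbons, two oxygens and one nitrogen, attached to a chain that holds a ketone carbonyl. In this ring, C5 is bonded to N6 and O2, O8 links N6 to C9, and C9 closes the ring through O2. C9 also bears an exocyclic carbonyl oxygen. The chain is attached at C5 through the methylene carbon C1; another methylene group stands between C1 and the ketone carbonyl, and an ethyl group sits on the other side of that carbonyl.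

C1 passes from C5 to N6. In the isocyanate `CCC(=O)C[CH2:1][N:6]=[C:5]=[O:2]`, the chain therefore ends at N6, and C5 has N6 and O2 as its only partners, with a double bond to each; C5-O2 rises to a double bond. The other product, carbon dioxide `O=[C:9]=[O:8]`, consists of C9, O8 and the exocyclic oxygen of the ring; O8-C9 rises to a double bond.

One set of geometries, optimised at B3LYP-D3(BJ)/def2-SVP, serves both levels; the comparison is of electronic energies in the gas phase; each reaction energy is taken between the separate, relaxed molecules of the two sides. For this step the calculation gives a reaction energy of -36.9 kcal/mol at M06-2X/def2-TZVP and of -35.4 kcal/mol at ωB97M-V/def2-TZVP; the shift is +1.5 kcal/mol. Among the 256 steps counted for this class, the median shift is +1.6 kcal/mol and eight of ten fall between +1.4 kcal/mol and +1.9 kcal/mol; this step is among those counted and lies inside that span. With a further step of this class in hand, the reaction energy at ωB97M-V/def2-TZVP is estimated as the one at M06-2X/def2-TZVP plus 1.6 kcal/mol, with a margin of 0.3 kcal/mol, that span's farthest reach from its median; such a margin covers the move from one level to the other and says nothing of the error left at the second. For this step the rule yields -36.9 kcal/mol plus 1.6 kcal/mol, that is -35.3 kcal/mol; the calculation at ωB97M-V/def2-TZVP has -35.4 kcal/mol; the difference, 0.1 kcal/mol, is inside the margin.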